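What course does the step `COC(OC)[C:6](=[O:7])[CH:4]=[C:9]=[O:8].[CH:3]#[CH:10]>>COC(OC)[c:6]1[o:7][cH:3][cH:10][c:9](=[O:8])[cH:4]1` take, and how high is its barrier?

C6 carries the dimethoxymethyl group and is double-bonded to the carbonyl oxygen O7. Its neighbour C4 bears one hydrogen and is double-bonded to C9, the central carbon of the ketene, which in turn is double-bonded to O8. The partner `[CH:3]#[CH:10]` brings C3 and C10, each with one hydrogen and no other substituent. Two bonds form: O7-C3 and C9-C10. The product `COC(OC)[c:6]1[cH:4][c:9](=[O:8])[cH:10][cH:3][o:7]1` holds a six-membered ring. In it O8 is the carbonyl oxygen on C9. As drawn, from left to right, this step is a [4+2] cycloaddition of an alpha-oxoketene with an alkyne to a 4H-pyran-4-one.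

The forecaster reasoned that the two ends of the chain from O7 to C9 would differ strongly. It expected C9 to be an electron-poor ketene carbon eager to accept density from the alkyne. It expected O7 to be a much less reactive terminus. The forecaster concluded that C9-C10 should change ahead of O7-C3, since acetylene had no polarizing substituent to decide the matter. The forecaster reasoned that the closure at oxygen would come straight on from the carbon-carbon bond with no intervening minimum, and it expected one stage through one transition state. It thought acetylene an unactivated partner whose triple bond would cost real energy to break up. The forecaster argued that the energy released by two new bonds should keep the transition state from being late, and it judged the transition state central.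

For the energies along this path, barriers are counted from the complex of the two partners; unless something else is named they are given in electronic energy, in the gas phase, at B3LYP-D3(BJ)/def2-SVP. Likewise, the bond orders are of Wiberg's kind, in the IAO basis and the charges are IAO charges. The atoms to watch are O7 and C3 on one side and C9 and C10 on the other. For these two pairs, at 1% of the stretch of the path in which the bonds change the electronic energy at B3LYP-D3(BJ)/def2-SVP in the gas phase is 12.9 kcal/mol above the complex of the two partners, with O7-C3 at 2.38 Å (bond order 0.05), C9-C10 at 2.48 Å (0.08).

Where does the transition state lie? The transition state lies at 31% of the stretch of the path in which the bonds change. On its character, the blind forecast that the transition state would be central does not hold: judged by how far the bond changes have come at the transition state, 24% on average (under 40% early, over 60% late), the transition state is early; the per cent of the stretch says where it lies on the way, which is another measure.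

How high is the barrier to reach it? The calculation gives a 25.6 kcal/mol barrier in electronic energy above the complex of the two partners at ωB97M-V/def2-TZVP//B3LYP-D3(BJ)/def2-SVP in the gas phase. Beside that stands a 19.7 kcal/mol barrier in electronic energy above the complex of the two partners at B3LYP-D3(BJ)/def2-SVP in the gas phase. The blind forecast of 27.0 kcal/mol for the barrier in electronic energy above the complex of the two partners at B3LYP-D3(BJ)/def2-SVP in the gas phase lies 7.3 kcal/mol over the calculated value.

Do the two new bonds change together or one after the other? The blind forecast that C9-C10 would change before O7-C3 along the path has the bond orders leaning in its favour: they put C9-C10 ahead, though not by enough on every measure for a firm call. The forecast that the path would run in one stage holds: along the path the bonds change in one stage.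

Further on, for the same four atoms, at 76% of the stretch of the path in which the bonds change the electronic energy at B3LYP-D3(BJ)/def2-SVP in the gas phase is 15.9 kcal/mol below the complex of the two partners, with O7-C3 at 1.75 Å (bond order 0.79), C9-C10 at 1.63 Å (0.90). The point at 76% of that stretch is not the path's end: its energy stands 42.8 kcal/mol above the minimum at the product end of the path. The step has a reaction energy in electronic energy between the minima at the two ends of the path at B3LYP-D3(BJ)/def2-SVP in the gas phase that comes to -58.7 kcal/mol.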